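Start with what sits at the reacting atoms in `[cH:6]1[cH:1][n:11][n:4][cH:7][n:9]1.COC[C:5]#[C:3]C>>COC[C:5]1=[C:3](C)[C@H:7]2[N:4]=[N:11][C@@H:1]1[CH:6]=[N:9]2`. In the ring, C1 and C7 each carry one hydrogen; C1 has C6 and N11 as neighbours, C7 has N4 and N9. Along the alkyne, C5 carries a methoxymethyl group and C3 a methyl group. The step drawn here, read from left to right, is a Diels-Alder reaction of an azine with an alkyne.

The azine `[cH:6]1[cH:1][n:11][n:4][cH:7][n:9]1` is a six-membered ring of three carbons and three nitrogens, with N11 bonded to N4 and with N9 between C6 and C7. The alkyne `C[C:3]#[C:5]COC` is an open chain with one triple bond, C5-C3. The product `COC[C:5]1=[C:3](C)[C@@H:7]2[N:9]=[CH:6][C@H:1]1[N:11]=[N:4]2` is a bicyclic molecule: C1 and C7 are its bridgeheads, joined by three two-atom bridges, C5 and C3, N11 and N4, C6 and N9. Two bonds form: C1-C5 forms, tying C1 to the alkyne carbon with the methoxymethyl group, and C7-C3 forms, tying C7 to the carbon with the methyl group. No bond breaks as drawn. C5-C3 drops to a double bond. In the azine ring, N11-N4 rises to a double bond and C6-N9 rises to a double bond, while C1-N11, N4-C7, C6-C1 and C7-N9 each drop to a single bond.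

The energies are electronic, in the gas phase; the two levels differ in how the energy is computed, not in the structures: the geometries are those of B3LYP-D3(BJ)/def2-SVP; by reaction energy is meant the difference between the separate, relaxed molecules of the two sides. This step's reaction energy reads -27.5 kcal/mol at M06-2X/def2-TZVP and -31.3 kcal/mol at ωB97M-V/def2-TZVP; the shift is -3.8 kcal/mol. For this class (182 counted steps), the same change of level shifts the reaction energy by -3.1 kcal/mol in the median, by -4.0 kcal/mol to -2.2 kcal/mol in eight of ten; among those counted, this step lies inside that span. For a further step in this class, the reaction energy at ωB97M-V/def2-TZVP is estimated as the one at M06-2X/def2-TZVP less 3.1 kcal/mol, with a margin of 0.9 kcal/mol, that span's farthest reach from its median; the margin tells how well the one level can stand in for the other in this class, not how accurate either is. This step by the rule: -27.5 kcal/mol less 3.1 kcal/mol comes to -30.6 kcal/mol, against -31.3 kcal/mol at ωB97M-V/def2-TZVP, 0.7 kcal/mol away, inside the margin; if the 3.1 kcal/mol is left out, the gap comes to 3.8 kcal/mol.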